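The forecaster's first look fell on this drawing: `COC(=O)[C@@:5]12C[C@@H](C3CC3)[C@@H:3]([CH:8]=[CH:6]1)[O:9][C:4]2=O>>COC(=O)[C:5]1=[CH:6][CH:8]=[CH:3][C@H](C2CC2)C1.O=[C:4]=[O:9]`. The step drawn here, read from left to right, is a retro-Diels-Alder loss of carbon dioxide from the bicyclic adduct of a 2-pyrone and an alkene.

What can be read off the drawing alone? C5 carries the ester group and is bonded to C4, to C6 and to a ring methylene. C3 is bonded to O9, to C8 and to the carbon that bears the cyclopropyl group. C4 and O9 form a bridge from C5 to C3, and the six-membered carbocycle holds C5, C6, C8, C3 and two further carbons. The two sides of the arrow fix the bookkeeping. C5-C4 and C3-O9 break, O9-C4 rises to a double bond, C5-C6 and C8-C3 rise to double bonds, and C6-C8 drops to a single bond. The drawing leaves open how far these bonds stretch at the saddle point and how high the climb to it is.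

The forecaster thought first of that bridge. It reasoned that the carboxyl unit should depart as carbon dioxide through a single transition state. The forecaster argued that the loss of carbon dioxide should release energy and should pull the transition state toward the reactant side. The forecaster judged the two bonds to be strong single bonds, and it reasoned that the pair would have to stretch until the new double bonds gained enough stabilization. The forecaster concluded that the transition state would be central, with both bonds stretched beyond their bonded lengths and short of full separation. The forecaster reasoned that the ester group on C5 should conjugate with the developing double bond, and it expected this to ease the barrier. The forecaster judged that the cyclopropyl group should have little influence on the barrier. One value was guessed for the barrier and one for each of the two lengths.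

What has to be established next? The first need is a saddle point that joins the two sides. The optimised structure carries a single imaginary frequency of 540i cm-1. Along the path the bonds change in one stage.

How long is the carbon-oxygen bond at that point? The path opens with C3-O9 measuring 1.45 Å at the reactant end of the path, and next comes C3-O9 measuring 2.13 Å at the transition state. The forecast of 2.25 Å for C3-O9 came out 0.12 Å too long, which counts as a hit.

The same question goes to the carbon-carbon bond. The calculation has C5-C4 measuring 1.54 Å at the reactant end of the path, and then C5-C4 measuring 1.84 Å at the transition state. For this bond, the forecast of 2.10 Å for C5-C4 came out 0.26 Å too long.

A distance alone leaves the state of the bonding open, and a second measure is needed. By bond order is meant the Wiberg bond order in the IAO basis, by charge the IAO charge, at B3LYP-D3(BJ)/def2-SVP. At the saddle point, the bond order of C3-O9 at the transition state, 0.29, is smaller than that of C5-C4, 0.54. C5-C4 stands at 40% of its change in bond order at the transition state, and C3-O9 stands at 68% of its change in bond order. On average the two breaking bonds stand at 54% of their change in bond order. The blind forecast that the transition state would be central holds: the saddle point is central.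

Which of the two bonds carries the motion across the saddle? C5-C4 makes up 67% of the stretching of the two breaking bonds in the imaginary mode, and C3-O9 makes up 33% of the stretching of the two breaking bonds in the imaginary mode. As for the sequence, along the path C5-C4 lags behind C3-O9.

What of the bonds that stay in place and only change their order? The optimised structure has C5-C6 with a bond order of 1.24 at the transition state, C8-C3 with a bond order of 1.40 and O9-C4 with a bond order of 1.52. Beside them stands C6-C8 with a bond order of 1.48.

Two energies are still missing, and their ground has to be stated first. Barriers are counted from the reactant at its lowest located minimum; unless something else is named they are given in electronic energy, in the gas phase, at PBE0-D3(BJ)/def2-TZVP//B3LYP-D3(BJ)/def2-SVP. How do the two sides of the arrow compare? For them the calculation has a reaction energy in electronic energy between the separate, relaxed molecules of the two sides at PBE0-D3(BJ)/def2-TZVP//B3LYP-D3(BJ)/def2-SVP in the gas phase that comes to -6.2 kcal/mol.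

The last question is how high the saddle point stands. The computed answer is a barrier in electronic energy above the reactant at its lowest located minimum at PBE0-D3(BJ)/def2-TZVP//B3LYP-D3(BJ)/def2-SVP in the gas phase that comes to 32.9 kcal/mol. The blind forecast of 28.0 kcal/mol for the barrier in electronic energy above the reactant at its lowest located minimum at PBE0-D3(BJ)/def2-TZVP//B3LYP-D3(BJ)/def2-SVP in the gas phase came out 4.9 kcal/mol too low.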